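How high is the barrier in this copper step, and where does the molecule land once past it? Let me walk you through the drawing before any energy comes up.

`[CuH:1]<-1(<-[CH2:3]=[CH:4]1CN(C1=CC(=O)c2ccccc21)[C@H]1c2c(CC1)cccc2)<-[C]1N(C=CN1c1c(C)cccc1C)c1c(cccc1C)C>>[Cu:1]([CH2:3][CH2:4]CN([C@@H]1CCc2c1cccc2)C1=CC(c2ccccc12)=O)<-[C]1N(c2c(C)cccc2C)C=CN1c1c(C)cccc1C`

What happens here is the shift of a hydride from copper to the inner carbon of a bound alkene. As the drawing has it, C4-H1 forms, and Cu1-H1 and Cu1-C4 break. The ligands of Cu1 at the start include a dixylyl imidazolylidene carbene. The other ligands on Cu1 are the hydride H1 and the alkene, held side-on through C3 and C4. C3 is the terminal carbon of that alkene and C4 the inner one. C4 also carries a short link to a tertiary amine. That nitrogen holds fused ring systems: one joins a benzene ring to a five-membered ring with a ketone and a carbon-carbon double bond, and the other joins a benzene ring to a saturated five-membered ring, attached at a stereocentre. In the end drawing copper keeps its carbene and sits on C3, while C4 is a saturated carbon carrying the former H1.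

Energies and structures rest on OrbMol v2, a neural network potential; it was trained to reproduce ωB97M-V/def2-TZVPD, and geometries and energies carry a correction from a small network, which learned at that level from related steps but from none that leave copper on the end carbon. Some questions stay open in the drawing. Which carbon of the alkene takes copper, and what settled that? The direction of addition was fixed by the drawing and not chosen by the calculation, and the direction with Cu1 on C4 is not told here. Does the ketone or the double bond in the ring system compete for the hydride? Whether the hydride would take another group of the molecule first was not examined. Which spin state applies? The complex was taken as a singlet at all three points.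

Now the atoms that move, beginning with the hydrogen on its way from copper to carbon. Cu1-H1 is 1.56 Å in the reactant form and 1.62 Å in the transition state. C4-H1 reads 1.60 Å in the transition structure. Then the carbon frame around it. In the reactant form Cu1-C4 is 2.03 Å, at the saddle point 2.06 Å. In the reactant form C4-C3 is 1.38 Å, at the transition state 1.44 Å. No bond lengths are quoted for the end, as too few were checked.

That leaves the energies. Numbers mean gas-phase electronic energy, counted from the starting minimum. The path from there passes through a saddle point 13.0 kcal/mol above the start. The path started from a single starting conformer. The second minimum sits 18.9 kcal/mol below the first. Electronic energies include no zero-point energy, and a hydrogen moves in this step.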